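In `CN(C)C(=O)[C@H:3]([CH3:6])[Se@:2](C)=[O:9]>>CN(C)C(=O)[CH:3]=[CH2:6].C[Se:2][OH:9]`, the reacting carbon C3 carries four substituents as drawn: one hydrogen, the dimethylamide group through its carbonyl carbon, the carbon C6 and the selenium atom Se2. The amide nitrogen bears two methyl groups and is bonded to that carbonyl carbon, so C3 has a carbonyl group right next to it. C6 is a methyl carbon with three hydrogens, of which H6 is the one that moves. Se2 bears a methyl group of its own and the oxygen O9; the bond between these two atoms is drawn double, and the reactant carries no formal charges. Both C3 and Se2 are drawn with a defined configuration. As drawn, from left to right, this step is a selenoxide syn elimination.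

Read from the labels, one bond forms and two bonds break in this step. H6-O9 forms. H6-C6 breaks. C3-Se2 breaks. Two other bonds change order: C6-C3 rises to a double bond, and Se2-O9 drops to a single bond. The hydrogen H6 thus passes from carbon to oxygen, from C6 to O9, and the selenium atom parts from C3 with its methyl group and O9 still attached. The dimethylamide group, the hydrogen on C3, the two remaining hydrogens on C6 and the methyl group on Se2 stay on their atoms in the products as drawn. One product, `[CH2:6]=[CH:3]C(=O)N(C)C`, has the dimethylamide group on C3 and a methylene end at C6. The other, `C[Se:2][OH:9]`, has on Se2 the methyl group and a hydroxyl group made of O9 and the former H6. In the products neither C3 nor Se2 carries a drawn configuration. In the reactant the five reacting atoms stand in an open chain: H6 on C6, C6 on C3, C3 on Se2, Se2 on O9. At the saddle point the reacting atoms form a ring of five atoms.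

At B3LYP-D3(BJ)/def2-SVP in the gas phase: electronic energies, counted from the minimum at the reactant end of the path; a bond's progress is the share made of its change in Wiberg bond order between the path's two ends. 14.3 kcal/mol up to the saddle point, -14.1 kcal/mol from end to end of the path. The saddle point has H6-O9 at 1.34 Å (bond order 0.37), H6-C6 at 1.29 Å (bond order 0.53) and C3-Se2 at 2.56 Å (bond order 0.38). There the three forming and breaking bonds have come 48% of their way on the mean; in its class, 35 steps computed alike, the median is 46% and eight of ten lie between 44% and 48%: this step lies at the upper edge of that span, within a point of its end. Cut in two at their median reaction energy, -6.7 kcal/mol, these steps stand so: the more downhill half has its saddle points at a median of 46%, the other half at 47%: within a point of each other: in this class the two halves do not part; this step is of the more downhill half. Three classes computed alike, in the order of their median reaction energies, each with that median and with the median of how far the bonds have come at its saddle points: 133 steps of the kind a reduction of a carbonyl group by a borane (hydride from boron to carbon): -41.1 kcal/mol, 31%; this step's own class, 35 steps: -6.7 kcal/mol, 46%; 30 steps of the kind a four-centre elimination of a hydrogen halide: +14.2 kcal/mol, 50%. Eight of ten or more of the steps of this step's class keep within 2 points of its median; allow for as much on a next step of the class. This step's barrier is better taken from ωB97M-V/def2-TZVP, which on the same geometries gives 22.9 kcal/mol.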